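In the diene `[CH2:4]=[CH:5]/[CH:7]=[CH:6]/OC(C)=O` an acetoxy group sits on the terminal carbon C6, while the other terminus, C4, is an unsubstituted methylene end. In the dienophile `N#C/[CH:8]=[CH:3]/Cl` the cyano group sits on C8 and the chlorine on C3. The product `CC(=O)O[C@H:6]1[CH:7]=[CH:5][CH2:4][C@@H:8](C#N)[C@@H:3]1Cl` is a six-membered carbocycle that carries the acetoxy group, the chlorine and the cyano group on three neighbouring carbons. Two bonds form, C4-C8 and C6-C3. C5-C7 rises to a double bond, while C4-C5, C7-C6 and C8-C3 each drop to a single bond. At the transition state the reacting atoms form a ring of six atoms, and its shape is endo.

The forecaster reasoned that an oxygen-bearing diene and a dienophile carrying one cyano group pair a donor with an acceptor. It reasoned that the chlorine would help only weakly and would add some cost. The diene was also expected to pay a small price for reaching its reactive shape. The forecaster concluded that the barrier should lie near the middle of the usual range for such cycloadditions, and that it should lie somewhat below an unactivated case. For the reaction energy the forecaster argued that turning two pi bonds into two sigma bonds should release much energy, and it assumed that the neighbouring chloro and acetoxy groups would take a small part of that back.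

For the energies that come next, the level is ωB97M-V/def2-TZVP//B3LYP-D3(BJ)/def2-SVP in the gas phase and the energies are given in electronic energy, unless something else is named; a barrier is counted from the separated molecules. The saddle point stands at a barrier of 20.1 kcal/mol in electronic energy above the separated molecules at ωB97M-V/def2-TZVP//B3LYP-D3(BJ)/def2-SVP in the gas phase. On the height of this climb, the blind forecast of 19.0 kcal/mol for the barrier in electronic energy above the separated molecules at ωB97M-V/def2-TZVP//B3LYP-D3(BJ)/def2-SVP in the gas phase came out 1.1 kcal/mol too low, which counts as a hit. The ring closure itself comes with a reaction energy of -46.9 kcal/mol in electronic energy between the separate, relaxed molecules of the two sides at ωB97M-V/def2-TZVP//B3LYP-D3(BJ)/def2-SVP in the gas phase. The blind forecast of -36.0 kcal/mol for the reaction energy in electronic energy between the separate, relaxed molecules of the two sides at ωB97M-V/def2-TZVP//B3LYP-D3(BJ)/def2-SVP in the gas phase came out 10.9 kcal/mol too high.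

The same saddle point can be quoted in other kinds of energy. With the vibrational ground level included, going from electronic energy to electronic energy with zero-point energy at B3LYP-D3(BJ)/def2-SVP in the gas phase raises the barrier, counted from the separated molecules, by 1.7 kcal/mol. The enthalpy of activation is the difference in enthalpy between the transition state and the reactants, that is, the electronic energy with zero-point and thermal contributions added. For this quantity the calculation gives a barrier of 20.8 kcal/mol in enthalpy above the separated molecules at ωB97M-V/def2-TZVP//B3LYP-D3(BJ)/def2-SVP in the gas phase. The next kind yields a barrier of 35.2 kcal/mol in free energy (harmonic, 1 atm) above the separated molecules at ωB97M-V/def2-TZVP//B3LYP-D3(BJ)/def2-SVP in the gas phase. A different handling of the soft vibrations leads to a barrier of 35.9 kcal/mol in free energy (low modes after Grimme, 1 atm) above the separated molecules at ωB97M-V/def2-TZVP//B3LYP-D3(BJ)/def2-SVP in the gas phase. Changing the standard state of the harmonic value leaves a barrier of 33.3 kcal/mol in free energy (harmonic, 1 M) above the separated molecules at ωB97M-V/def2-TZVP//B3LYP-D3(BJ)/def2-SVP in the gas phase.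

The level of theory can be varied as well: on the geometries optimised at B3LYP-D3(BJ)/def2-SVP, the saddle point's and those of the minima on both sides, the barrier in electronic energy above the separated molecules in the gas phase comes to 13.8 kcal/mol at B3LYP-D3(BJ)/def2-SVP, 16.9 kcal/mol at M06-2X/6-311+G(d,p), 16.3 kcal/mol at M06-2X/6-31G(d), 19.8 kcal/mol at M06-2X/def2-TZVP and 20.1 kcal/mol at ωB97M-V/def2-TZVP. Among the shifts, set against B3LYP-D3(BJ)/def2-SVP, M06-2X/6-31G(d)//B3LYP-D3(BJ)/def2-SVP raises the barrier, counted from the separated molecules, by 2.4 kcal/mol, both in electronic energy in the gas phase. With the second basis, set against B3LYP-D3(BJ)/def2-SVP, M06-2X/6-311+G(d,p)//B3LYP-D3(BJ)/def2-SVP raises the barrier, counted from the separated molecules, by 3.1 kcal/mol, both in electronic energy in the gas phase. Finally, set against B3LYP-D3(BJ)/def2-SVP, M06-2X/def2-TZVP//B3LYP-D3(BJ)/def2-SVP raises the barrier, counted from the separated molecules, by 5.9 kcal/mol, both in electronic energy in the gas phase.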